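What is there to go on at first sight? Only the structures: `N#Cc1ccc([N:7]=[N+:9]=[N-:5])cc1.C/[CH:6]=[CH:2]/OC(F)(F)F>>C[C@H:6]1[N:7](c2ccc(C#N)cc2)[N:9]=[N:5][C@@H:2]1OC(F)(F)F`. The forecaster reasoned that the azide and the double bond would simply be redirected into two new single bonds and that nothing would break.

As drawn, from left to right, this step is a 1,3-dipolar cycloaddition of an azide to an alkene. Partner A is `N#Cc1ccc([N:7]=[N+:9]=[N-:5])cc1`, which bears N5, N7 and N9, and partner B is `C/[CH:6]=[CH:2]/OC(F)(F)F`, which bears C2 and C6. N7 carries the aryl ring with its cyano group, and N5 is the terminal nitrogen. C2 carries the trifluoromethoxy group and C6 carries the methyl group. N7-C6 and N5-C2 are the two bonds that form, and the drawn product holds a ring of five atoms.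

What would fix the height of the barrier? The forecaster reasoned that the cost would lie in bending the azide and pyramidalizing the alkene carbons. It thought that the cyano group would make the azide more electrophilic. It also reasoned that the trifluoromethyl group would drain the oxygen lone pair and leave the alkene only mildly nucleophilic. The forecaster judged that the pairing of N5 with C2 and of N7 with C6 would be electronically mismatched. It concluded that this mismatch would push the barrier up.

And the shape of the saddle point? The forecaster reasoned that neither forming bond would enjoy a dominant polar interaction, so both should reach similar lengths. It expected N5-C2 to be slightly shorter, since it mistook the terminal nitrogen for the more nucleophilic end, which in an azide is the substituted nitrogen. The forecaster pictured a transition state that would be central.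

Each of those claims needs a number, and the height of the climb comes first. Unless something else is named, an energy here is an electronic energy at ωB97X-D/def2-TZVP on geometries from B3LYP-D3(BJ)/def2-SVP in the gas phase and a barrier is counted from the complex of the two partners. The calculation gives a barrier of 28.8 kcal/mol at ωB97X-D/def2-TZVP//B3LYP-D3(BJ)/def2-SVP in the gas phase, in electronic energy, above the complex of the two partners. The blind forecast of 25.0 kcal/mol for the barrier in electronic energy above the complex of the two partners at ωB97X-D/def2-TZVP//B3LYP-D3(BJ)/def2-SVP in the gas phase came out 3.8 kcal/mol too low.

What does reaching that point ask of each molecule? The electronic distortion energy of partner A at B3LYP-D3(BJ)/def2-SVP in the gas phase, 23.6 kcal/mol, is larger than that of partner B, 10.5 kcal/mol. The same geometry carries an electronic interaction energy of -18.0 kcal/mol between the two distorted partners at the transition state at B3LYP-D3(BJ)/def2-SVP in the gas phase. Which frontier pairing lies closer? The gap from the HOMO of partner A to the LUMO of partner B at B3LYP-D3(BJ)/def2-SVP, 7.1 eV, is larger than the gap from the HOMO of partner B to the LUMO of partner A at B3LYP-D3(BJ)/def2-SVP, 4.9 eV. And where does the path end? The minima at its two ends are separated by a -23.0 kcal/mol reaction energy at ωB97X-D/def2-TZVP//B3LYP-D3(BJ)/def2-SVP in the gas phase, in electronic energy, between the minima at the two ends of the path.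

Now the distances, taken one bond at a time. The optimised saddle point has N7-C6 measuring 2.15 Å at the transition state. The forecast of 2.27 Å for N7-C6 came out 0.12 Å too long, which counts as a hit. The same structure has N5-C2 measuring 2.12 Å. The forecast of 2.20 Å for N5-C2 came out 0.08 Å too long, which counts as a hit. A length means little without its end point, so what are these two to be compared with? The product has N7-C6 measuring 1.47 Å at the product end of the path and N5-C2 measuring 1.48 Å.

That leaves the look of the transition state, and for this a distance alone is a poor measure. Bond orders are Wiberg bond orders in the IAO basis and charges are IAO charges, at B3LYP-D3(BJ)/def2-SVP. How far have the two forming bonds come? The saddle point has a bond order of 0.32 for N7-C6 at the transition state and a bond order of 0.37 for N5-C2. Alongside them stand a bond order of 1.37 for N7-N9, a bond order of 1.48 for C6-C2 and a bond order of 2.08 for N9-N5. Set against the whole path, N7-C6 stands at 33% of its change in bond order, and N5-C2 stands at 38% of its change in bond order. The two forming bonds have made 35% of their change in bond order on average. The blind forecast that the transition state would be central does not hold: the saddle point is early.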